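Which bonds have to change in `CC(C)(C)CC[S@H+:4][SiH2-:3]>>CC(C)(C)CC[S:4][SiH3:3]`? Si3-H4 has to form and S4-H4 has to break. The step drawn here, read from left to right, is a shift of a hydrogen from sulfur to silicon in the Lewis adduct of a silylene with a single thiol molecule, the second half of the insertion into the S-H bond, computed in the gas phase. You start on the left, with `CC(C)(C)CC[SH+:4][SiH2-:3]`. What sits on S4? You count three bonds: one to H4, one to Si3, and one to a carbon of a chain of two methylene groups that ends in a tert-butyl group. The drawing also gives S4 a formal positive charge. And on Si3? You find two hydrogens besides the bond to S4, and a formal negative charge. Now look at the right side, `CC(C)(C)CC[S:4][SiH3:3]`. What is new in it? Si3 bears the former H4 as its third hydrogen, S4 bears no hydrogen, and both formal charges are gone. Barriers from the reactant at its lowest located minimum, in electronic energy, in the gas phase, on geometries optimised at B3LYP-D3(BJ)/def2-SVP. Between B3LYP/def2-SVP and B3LYP-D3(BJ)/def2-SVP this step's barrier moves by +0.5 kcal/mol: from 15.3 kcal/mol to 15.8 kcal/mol. The median move among 141 steps of its class computed alike is +0.7 kcal/mol; the middle eight tenths reach from -0.7 kcal/mol to +2.0 kcal/mol: this step lies inside that span. The class's median move, +0.7 kcal/mol, is smaller than the allowance, so it is the allowance that counts; for a next step computed alike, put the B3LYP-D3(BJ)/def2-SVP barrier at the B3LYP/def2-SVP barrier plus the class's median, allowance 1.4 kcal/mol: the sum lay that near in eight of ten or more of the steps counted. By themselves this step's two barriers differ by 0.5 kcal/mol; after the median is added the sum, 16.0 kcal/mol, stands 0.2 kcal/mol away, within the allowance. This step belongs to the 141 steps counted.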